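What barrier does the step `c1c(CN(C)Cc2ccccc2)[c:3]([O-:6])c(Br)nc1.C[CH2:7][Br:4]>>CN(Cc1[c:3]([O:6][CH2:7]C)c(ncc1)Br)Cc1ccccc1.[Br-:4]` have, and what are the lengths of O6-C7 and C7-Br4 at its transition state?

The forecaster pictured the anionic oxygen O6 attacking C7 from the back, with bromide leaving on the opposite side. In the drawing, O6 is bonded to C3 of a pyridine ring, and C3 stands between a carbon bearing bromine and a carbon bearing the aminomethyl arm. C7 carries a methyl group and Br4. O6-C7 forms and C7-Br4 breaks.

The forecaster reasoned that this oxide would be a tame nucleophile for an oxyanion because its charge would be spread into the pyridine ring. The ring nitrogen and the neighbouring bromine should stabilise the anion further. The methyl group on C7 should add some hindrance and raise the barrier. The forecaster judged that the saddle point should lie only slightly above the separated partners in electronic energy. Joining two molecules into one should add a further cost in free energy, and the forecaster added that cost to reach its barrier. It expected a moderately exothermic step and a fairly central transition state. The leaving bond C7-Br4 should be stretched somewhat more than a strong nucleophile would need. O6-C7 should stand well beyond a finished ether bond.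

As drawn, the step is an SN2 attack on an alkyl halide by an aryloxide.

Both geometries and energies stem from OrbMol v2, which is a neural network potential. The zero is the separate molecules, in gas-phase free energy (298 K, 1 atm, low modes treated after Grimme), except where stated.

Now the height of the step. The calculation gives the step an 18.5 kcal/mol barrier. The blind forecast of 15.0 kcal/mol for the barrier came out 3.5 kcal/mol too low. The path started from a single starting conformer.

How far have the bonds changed at the saddle point? The charges and the Wiberg bond orders were taken from GFN2-xTB. The saddle point has an O6-C7 bond order of 0.31 at the transition state, a C7-Br4 bond order of 0.50 and a C3-O6 bond order of 1.32.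

Next, the bond that breaks. Bromoethane on the reactant side has a C7-Br4 separation of 1.98 Å in the path's first minimum, and the saddle point has C7-Br4 of length 2.49 Å at the transition state. The guess of 2.38 Å for C7-Br4 came out 0.11 Å too short.

Last comes the bond that forms. The product has an O6-C7 distance of 1.45 Å in the path's last minimum, and the transition state has O6-C7 of length 2.02 Å at the transition state. The guess of 2.00 Å for O6-C7 proved 0.02 Å too short. The potential was trained to match ωB97M-V/def2-TZVPD.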